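The reactant `C[C:8](=[O:5])N(O)C[CH:1](C)[NH2:3]` carries two functional ends joined by a methylene group. At one end stands C1, a carbon that bears a methyl group, the hydrogen H1 and the amino nitrogen N3, which in turn holds H3. At the other end stands the carbonyl carbon C8 with its own methyl group, the oxygen O5 and a nitrogen that bears a hydroxyl group; this nitrogen is the one bonded to the methylene group. In the product `[H]/[N:3]=[C:1](\C)CN(O)[CH:8](C)[OH:5]` both hydrogens have changed sides. C1-H1 breaks and C8-H1 forms, which moves one hydrogen from carbon to carbon. N3-H3 breaks and O5-H3 forms, which moves the other from nitrogen to oxygen. C1-N3 rises to a double bond, and C8-O5 drops to a single bond. The labelled reaction is `C[C:8](N(O)C[CH:1](C)[NH2:3])=[O:5]>>[H]/[N:3]=[C:1](\C)CN(O)[CH:8](C)[OH:5]`, and the reacting atoms form a ring of six atoms at the transition state.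

What would one expect from these structures alone? The forecaster reasoned that the two hydrogens cross rings of unequal size and therefore could not move in step. It expected the path, though it passes a single transition state, to run in two stages. The forecaster judged the amide carbon a poor acceptor for H1 and the whole conversion an uphill one, and so the barrier for an uncatalysed double shift should be high. The forecaster argued that an uphill step should have a transition state like the product, hence a late one. There, it thought, C1-H1 would be largely broken while C8-H1 was still forming, so that the breaking would come before the forming.

Two conventions are needed to follow the path. On the energies, energies are given in electronic energy at B3LYP-D3(BJ)/def2-SVP in the gas phase, unless something else is named, and a barrier is counted from the minimum at the reactant end of the path. On the electronic descriptors, the bond orders are of Wiberg's kind, in the IAO basis and the charges are IAO charges.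

The place to look at the reactant end is the pair of contacts across the ring, from H1 to C8 and from H3 to O5, beside the two bonds that still hold these hydrogens. 3% into the stretch of the path in which the bonds change, the electronic energy at B3LYP-D3(BJ)/def2-SVP in the gas phase stands at 25.8 kcal/mol above the minimum at the reactant end of the path; C8-H1 is 1.94 Å long (bond order 0.04), O5-H3 is 1.75 Å long (0.07), C1-H1 is 1.13 Å long (0.86), N3-H3 is 1.02 Å long (0.85).

The next question is where the top of the path lies. In the calculation, the transition state lies at 48% of the stretch of the path in which the bonds change. Its position: the blind forecast that the transition state would be late does not hold: judged by how far the bond changes have come, the transition state is central. The climb to it comes out as a barrier of 55.7 kcal/mol in electronic energy above the minimum at the reactant end of the path at B3LYP-D3(BJ)/def2-SVP in the gas phase, and a single-point energy on the same geometry yields a barrier of 58.3 kcal/mol in electronic energy above the minimum at the reactant end of the path at ωB97M-V/def2-TZVP//B3LYP-D3(BJ)/def2-SVP in the gas phase. As to the height, the blind forecast of 46.0 kcal/mol for the barrier in electronic energy above the minimum at the reactant end of the path at B3LYP-D3(BJ)/def2-SVP in the gas phase was 9.7 kcal/mol too low.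

How are the four bonds to hydrogen ordered? For the carbon-bound hydrogen, C1-H1 reaches half of its change at 38% of the stretch of the path in which the bonds change, and C8-H1 reaches half of its change at 41% of that stretch. The blind forecast that C1-H1 would change before C8-H1 along the path does not hold: along the path C1-H1 and C8-H1 change together. The hydrogen on nitrogen has its own marks: N3-H3 reaches half of its change at 63% of the stretch of the path in which the bonds change, and O5-H3 reaches half of its change at 64% of that stretch. Between the two transfers, along the path C1-H1 changes before N3-H3. Regarding the number of stages, the blind forecast that the path would run in two stages does not hold: the path has a single stage.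

What remains is the product end, where the same four distances can be read again, now with the former H1 on C8 and the former H3 on O5. 98% into the stretch of the path in which the bonds change, the electronic energy at B3LYP-D3(BJ)/def2-SVP in the gas phase stands at 32.1 kcal/mol above the minimum at the reactant end of the path; C8-H1 is 1.12 Å long (bond order 0.88), O5-H3 is 0.99 Å long (0.71), C1-H1 is 2.14 Å long (0.02), N3-H3 is 1.62 Å long (0.17).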